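`C[c:6]1[cH:9][cH:2]c(=O)o[cH:8]1.C[C:3]#[C:4]C(F)(F)F>>C[C:6]1=[CH:9][C@H:2]2C(=O)O[C@@H:8]1[C:3](C)=[C:4]2C(F)(F)F`

`O=c1o[cH:8][c:6](C(F)(F)F)[cH:9][cH:2]1.C[C:3]#[C:4]C(F)(F)F>>C[C:3]1=[C:4](C(F)(F)F)[C@@H:2]2C(=O)O[C@H:8]1[C:6](C(F)(F)F)=[CH:9]2`

The two reactions drawn here belong to one class: read from left to right, each is a Diels-Alder reaction of a 2-pyrone with an alkyne.

The single change between the two structures is the group on C6 of the pyrone: a methyl group in the methyl member, a trifluoromethyl group in the trifluoromethyl member. Everything else in the starting materials is shared. The pyrone is a six-membered lactone ring: a ring oxygen and a carbonyl carbon sit side by side, and the other four ring atoms are carbons, running C2, C9, C6, C8 from the carbonyl carbon round to the oxygen. C2, C9 and C8 each carry a hydrogen. The alkyne has a methyl group on C3 and a trifluoromethyl group on C4, and both members use this same alkyne.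

Two bonds form in each reaction: C2-C4 and C8-C3. No bond breaks as drawn. The stretch C8, C6, C9, C2 is the diene. C9-C6 rises to a double bond, while C2-C9 and C6-C8 each drop to a single bond. C4-C3 goes from a triple bond to a double bond.

C6 takes part in neither new bond. It stands next to C8, which gains the bond to C3. The changed group therefore sits on an atom next to a reacting carbon.

Each product is a bridged bicyclic lactone. C2 and C8 are the bridgeheads, linked by three bridges: the carbonyl carbon and ring oxygen, the carbons C9 and C6, and the carbons C3 and C4.

Each structure is optimised at B3LYP-D3(BJ)/def2-SVP, and the harmonic frequencies are computed on it at the same level; the level and the medium stay the same throughout: B3LYP-D3(BJ)/def2-SVP, in the gas phase; gaps of 1.0 kcal/mol or less are left uncalled; a barrier means, for both members, the height above the separated molecules; the free energies are for 298.15 K, each molecule taken as an ideal gas at 1 atm; at the saddle point the two molecules move as one: of two molecules' translation and rotation only one molecule's is left, and the free energy counts that loss where the electronic energy does not.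

The methyl member's barrier stands at 17.5 kcal/mol and the trifluoromethyl member's at 16.7 kcal/mol in electronic energy; with 0.8 kcal/mol between the two, the barriers are too close to call.

In free energy the calculation gives 30.7 kcal/mol for the methyl member and 31.8 kcal/mol for the trifluoromethyl member: the two lie 1.1 kcal/mol apart, and the methyl member has the lower barrier.

The change from electronic energy to free energy moves the methyl member's barrier by +13.2 kcal/mol and the trifluoromethyl member's by +15.1 kcal/mol; taken as the trifluoromethyl member's barrier less the methyl member's, the gap is -0.8 kcal/mol in electronic energy and +1.1 kcal/mol in free energy, a move of 1.9 kcal/mol.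

With 533 pairs of 315 reactions of this class counted, 13.3 kcal/mol is the median size of a barrier's move and 0.6 kcal/mol that of a gap's; eight of ten gaps move by 1.9 kcal/mol or less; among the 344 pairs with a called gap in electronic energy the order is the same in free energy for 265, the other way round for 4 and too close to call for 75; this pair is among those counted.

Should a further pair of this class come up, the gap in free energy is usually found within 1.9 kcal/mol of the gap in electronic energy; a barrier by itself moves by 13.3 kcal/mol in the median, at least twice as far as a gap (0.6 kcal/mol); these numbers leave aside how near the harmonic treatment comes to the truth.

For this pair the gap's move is 1.9 kcal/mol: within the 1.9 kcal/mol that covers eight cases of ten; in electronic energy the two are too close to call; in free energy the methyl member has the lower barrier.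

How often such an estimate holds was counted on some computed cases of the class; for further cases it may hold less often.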